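Two molecules, `C[C:9]#[N+:2][O-:8]` and `CO[C:1]1=[CH:5]CCC1=O`, stand at the start of both paths, and the paths part over which end of one meets which end of the other. In the small molecule, C9 carries a methyl group and is triply bonded to N2, and N2 carries O8; N2 has the formal plus charge and O8 the formal minus charge. The other molecule is a ring of five atoms with a double bond between C1 and C5. C1 carries the methoxy group and is joined to the ring carbonyl carbon, while C5 carries one hydrogen.

On path 2, C9-C5 forms and O8-C1 forms: `C[C:9]#[N+:2][O-:8].CO[C:1]1=[CH:5]CCC1=O>>CO[C@@:1]12C(=O)CC[C@@H:5]1[C:9](C)=[N:2][O:8]2`. On path 1 the pairing is crossed, with C9-C1 and O8-C5 as the new bonds: `C[C:9]#[N+:2][O-:8].CO[C:1]1=[CH:5]CCC1=O>>CO[C@@:1]12C(=O)CC[C@@H:5]1[O:8][N:2]=[C:9]2C`. On either path two bonds form, C1-C5 drops to a single bond and C9-N2 drops to a double bond. The drawn products differ at C1: on path 2 it ends up bonded to O8 as well as to the methoxy oxygen, and on path 1 it ends up bonded to C9. Which pairing has the smaller barrier, and what differs between the two transition states?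

What do the paths share at the saddle point? At the transition state the reacting atoms form a ring of five atoms on each path. By bond order is meant the Wiberg bond order in the IAO basis, by charge the IAO charge, at B3LYP-D3(BJ)/def2-SVP. For the place along the path, the transition state is early in both paths.

How far has path 2 come? Here the two forming bonds have made 22% of their change in bond order on average at the transition state of path 2. Of its two new bonds, at the transition state of path 2, C9-C5 is further along than O8-C1.

And the crossed pairing? In the calculation, the two forming bonds have made 33% of their change in bond order on average at the transition state of path 1.

Now the energies. For both paths, barriers are counted from the separated molecules; unless something else is named they are given in electronic energy, in the gas phase, at ωB97M-V/def2-TZVP//B3LYP-D3(BJ)/def2-SVP. How high does each transition state stand above the common zero? The calculation finds that from path 1 to path 2 the barrier in electronic energy above the separated molecules at ωB97M-V/def2-TZVP//B3LYP-D3(BJ)/def2-SVP in the gas phase goes down by 1.4 kcal/mol, from 13.8 kcal/mol to 12.4 kcal/mol. As to the fork itself, path 2 is favoured over path 1, of the paths computed.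

What sets the two transition states apart? How evenly do the two new bonds grow on each path? For the balance between them, the synchronicity at the transition state of path 2, 0.59, is smaller than that at the transition state of path 1, 0.98.

Where does the charge stand on the atoms of the small molecule? At its carbon end, the charge on C9 at the transition state of path 1, 0.05 e, and that at the transition state of path 2, 0.04 e, are about the same. At its oxygen end, the charge on O8 at the transition state of path 1, -0.33 e, is more positive than that at the transition state of path 2, -0.36 e. And on the ring? The two ring carbons on path 2 come to 0.17 e on C1 at the transition state of path 2 and -0.18 e on C5. Those on path 1 come to 0.11 e on C1 at the transition state of path 1 and -0.11 e on C5.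

What do the two products come to, once the new ring has closed? In the calculation, the reaction energy in electronic energy between the separate, relaxed molecules of the two sides at ωB97M-V/def2-TZVP//B3LYP-D3(BJ)/def2-SVP in the gas phase on path 1, -41.2 kcal/mol, is higher than that on path 2, -45.8 kcal/mol. The two barriers also have a second reading: the barrier in electronic energy above the separated molecules at B3LYP-D3(BJ)/def2-SVP in the gas phase on path 1, 9.6 kcal/mol, is higher than that on path 2, 5.4 kcal/mol.

Set side by side, the mean share of their change in bond order that the two forming bonds have made at the transition state of path 1, 33%, is larger than that at the transition state of path 2, 22%. How does the barrier go with that share of bond change at the transition state? In this pair the lower barrier in electronic energy above the separated molecules at ωB97M-V/def2-TZVP//B3LYP-D3(BJ)/def2-SVP in the gas phase goes with the smaller mean share of their change in bond order that the two forming bonds have made at the transition state.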